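`[c:7]1(nc(s[c:2]1[C:5](=[O:4])[N:6]1[CH2:3]CNC[CH2:1]1)-c1c2ccccc2ccc1)C`

The bond C5-N6 is the part that turns in this molecule: `[c:7]1(nc(s[c:2]1[C:5](=[O:4])[N:6]1[CH2:3]CNC[CH2:1]1)-c1c2ccccc2ccc1)C`

The motion is a rotation around the carbon-nitrogen bond in a tertiary amide. C5 carries the carbonyl oxygen O4 and joins C2 of a thiazole ring, whose neighbouring carbon C7 holds a methyl group and whose remaining carbon holds a naphthyl group; N6 belongs to a piperazine ring and carries the methylene carbons C1 and C3. OrbMol v2 (a neural network potential) gave both geometries and energies. The side of O4 is held by C3 in the form it leaves and by C1 in the form it reaches. The drawing makes C3 and C1 equivalent: the two ends differ only in how the rest is folded.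

A blind forecast, given the drawing, the kind of step and a note on the starting form and no number, began from the donation of the nitrogen lone pair into the carbonyl, which it took to hold C1, N6, C3 and C5 in about a single plane; the forecaster reasoned that rotation broke this donation and that the loss supplied most of the barrier. It judged that the thiazole ring at C2 competed with the nitrogen for the carbonyl, which pulled the barrier below that of a simple dialkyl acetamide. It saw strain in the start, with the methyl on C7 ortho to the amide and C1 and C3 crowding the aryl group, and reasoned that the saddle point released part of this as the piperazine stood across the amide plane and the thiazole turned back toward the carbonyl. It also counted the open sulfur side as a help. It judged that the isolated molecule, with no surroundings to favour either state and with a smaller dipole at the saddle point, took a little more off the barrier. It treated the symmetric ring as making the path an exchange between two ends of about equal energy, and it pictured N6 going pyramidal as C5-N6 lost its double character and stretched.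

The measure is gas-phase electronic energy, from the starting minimum. Turning about C5-N6 costs a barrier of 9.6 kcal/mol. A single starting conformer lies behind the barrier. For the barrier the guess was 14.0 kcal/mol, 4.4 kcal/mol too high. The end lies at -0.2 kcal/mol against the start, which counts as level. OrbMol v2 was fitted to ωB97M-V/def2-TZVPD. In the form it leaves C5-N6 is 1.36 Å, at the saddle point 1.44 Å, in the form it reaches 1.37 Å. The guess for the axis at the saddle point, 1.45 Å, lay 0.01 Å too long. In the form it leaves the angle sum at N6 is 357°, at the saddle point about 330°, in the form it reaches 357°. In the form it leaves the torsion O4-C5-N6-C3 is about 5°, at the saddle point 61°, in the form it reaches about 155°. At the saddle point both groups on N6 lean toward O4, one on each face of the carbonyl plane. At the transition state C5-O4 is 1.21 Å; it is 1.22 Å in the form it leaves and 1.22 Å in the form it reaches. The group joined through C2-C5 turns as well. The tilt about C2-C5, counted from flat, reads about 0° at the saddle point, against about 50° in the form it leaves and about 50° in the form it reaches. In the form it leaves C5-C2 is 1.49 Å, at the transition state 1.46 Å, in the form it reaches 1.49 Å. Just one of the two paths over the top was followed.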